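Given `[CH2:7]=[CH:8][CH2:5][O:3][c:9]1c2ncccc2c(Cn2c3ccccc3nn2)c[cH:2]1>>c1cc2n(CC3=C[C@H:2]([C:9](c4ncccc43)=[O:3])[CH2:7][CH:8]=[CH2:5])nnc2cc1`, the forecaster thought first of what the ring bearing the oxygen would give up. The step is a Claisen rearrangement of an allyl aryl ether.

What can be read off the drawing? O3 links the ring carbon C9 to C5 of the allyl group, and C7 is the far alkene carbon of that group. C2 is the ring carbon beside C9, and it bears a hydrogen. Two bonds are at stake: C7-C2 forms and C5-O3 breaks. In the product O3 is a ketone oxygen on C9, C2 is a tetrahedral carbon, and C8-C5 is the alkene bond.

What would all this cost? The forecaster reasoned that the main expense would be a partial loss of aromatic stabilisation, together with cleavage of the ether bond. It reasoned that the fused pyridine ring would stay aromatic, so that less would be lost than in a simple phenyl ether. The forecaster expected a barrier a little below that of the parent allyl phenyl ether. The ring nitrogen should add a small polar effect on the departing oxygen. The group para to the oxygen should have only a slight inductive influence.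

And the geometry? The forecaster reasoned that an endothermic step should have a fairly late transition state. It expected the carbon-oxygen bond to be substantially stretched there. It also expected the forming carbon-carbon bond to be long, because bond breaking should run somewhat ahead of bond making.

Testing any of this needs a footing for the energies: counting starts at the path's first minimum, in gas-phase electronic energy. Both energies and geometries were taken from a neural network potential named OrbMol v2.

How high is the climb, then? The computation gives a 34.2 kcal/mol barrier. The blind forecast of 34.0 kcal/mol for the barrier lay 0.2 kcal/mol too low. The barrier is that of a single initial conformer.

What is the balance of the whole step? The calculation puts it at a 2.5 kcal/mol reaction energy from the first minimum to the last.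

What has to be known next is how far each bond has changed at the transition state. Here GFN2-xTB gave the bond orders, of Wiberg's kind. On the ring side the saddle point shows a bond order of 1.26 for C9-C2 in the transition state and a bond order of 1.44 for O3-C9. On the allyl side it shows a bond order of 1.44 for C8-C5 and a bond order of 1.49 for C7-C8.

What of the bond that must break? The computed structures have C5-O3 measuring 1.44 Å at the reactant end of the path, then a bond order of 0.36 for C5-O3 in the transition structure and a C5-O3 distance of 2.00 Å at the saddle. The forecast of 2.12 Å for C5-O3 came out 0.12 Å too long.

And the bond that must form? For this one the computation gives C7-C2 at 1.56 Å at the end of the path, then a bond order of 0.34 for C7-C2 at the transition state and a C7-C2 distance of 2.18 Å in the transition state. The guess of 2.32 Å for C7-C2 ended up 0.14 Å too long. The potential mimics ωB97M-V in def2-TZVPD. The energy of the saddle point was lowered by three tenths of a kcal/mol, a correction fitted to DFT on related steps.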